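Which bonds must form and which must break in `C[C:8](N)([C:5](=O)O)[CH2:4][O:3]N>>C[C:8](N)([O:3]N)[CH2:4][C:5](=O)O`? The bonds that change in this step: a carbon-carbon bond forms, a carbon-oxygen bond forms, a carbon-carbon bond breaks and a carbon-oxygen bond breaks; the members of its class, steps that start from one molecule, drawn from two public data sets and recomputed here, share this pattern. Of a structure only the changing bonds, and which of them have an atom in common, decide on membership; 10 non-hydrogen atoms is the largest member's size.

C4-C5 and C8-O3 must form; C8-C5 and C4-O3 must break. The reactant is an open-chain amino acid built on C8, a carbon that bears no hydrogen: its four bonds go to a methyl group, an amino group, the carboxyl carbon C5 and the methylene carbon C4. C5 carries a carbonyl oxygen and a hydroxyl group. C4 carries two hydrogens and O3, the oxygen of an aminooxy group, whose nitrogen is bonded to O3 alone among the heavy atoms. At the saddle point C4, C5, C8 and O3 make up a ring of four atoms, in which each atom stands in one forming bond and one breaking bond. The product is an open-chain acid with the new bonds C8-O3 and C4-C5: C8 now bears the aminooxy group in place of the carboxyl group, and C4 bears the carboxyl group in place of the aminooxy group.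

Both barriers count from the minimum at the reactant end of the path, at B3LYP-D3(BJ)/def2-SVP in the gas phase, with geometries and harmonic frequencies of that level; in this class one molecule passes through the saddle point. At absolute zero the vibrations still hold energy, the zero-point energy; its change up to the saddle point corrects the electronic barrier. This step's barrier goes from 74.6 kcal/mol in electronic energy to 70.6 kcal/mol with zero-point energy: by -4.0 kcal/mol. 92 steps counted for the class: a median correction of -4.3 kcal/mol, four in five between -5.2 kcal/mol and -3.1 kcal/mol; this step's correction lies inside that range. A margin of 1.2 kcal/mol around the electronic barrier less 4.3 kcal/mol took in at least four in five of these steps: keep it for a further step. What the median correction gives here, 70.3 kcal/mol, misses the computed 70.6 kcal/mol by 0.3 kcal/mol: inside the margin.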